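Which bonds have to be made and broken in `Br[C:3]([CH:8]=[CH2:4])=[CH2:5].COC[C:7](C)=[S:9]>>COC[C@:7]1(C)[CH2:4][CH:8]=[C:3](Br)[CH2:5][S:9]1`? Two bonds form, C4-C7 and C5-S9. C5 is a methylene end of the diene and C4 the other, while C7 and S9 are the two atoms of the thiocarbonyl group. C7-S9 drops to a single bond, and so do C4-C8 and C3-C5. C8-C3 rises to a double bond, and C3 keeps its bromine. The drawn product is a six-membered ring of C7, C4, C8, C3, C5 and S9, with the methyl and methoxymethyl groups both on C7.

As drawn, from left to right, this step is a hetero-Diels-Alder reaction of a diene with a thiocarbonyl compound.

What has to be known before anyone quotes a barrier for this step? The level of theory, to begin with. The saddle point and the minima on both sides were optimised at B3LYP-D3(BJ)/def2-SVP, and every other level here is a single point on those geometries. At that saddle point the reacting atoms form a ring of six atoms, and the arrangement is exo, with methoxymethyl as the reference group. Two questions stay open. How high is this saddle point at each level, and how far does each figure stand from the figure at the level of the geometry?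

One convention governs the energies: unless something else is named, an energy here is an electronic energy at B3LYP-D3(BJ)/def2-SVP in the gas phase and a barrier is counted from the separated molecules. The starting figure is a 5.4 kcal/mol barrier above the separated molecules, in electronic energy at B3LYP-D3(BJ)/def2-SVP in the gas phase.

Same functional, another basis set: what does the single point say? It gives a 9.1 kcal/mol barrier above the separated molecules, in electronic energy at B3LYP-D3(BJ)/def2-TZVP//B3LYP-D3(BJ)/def2-SVP in the gas phase. And another functional with the original basis set? Here the calculation has a 4.3 kcal/mol barrier above the separated molecules, in electronic energy at PBE0-D3(BJ)/def2-SVP//B3LYP-D3(BJ)/def2-SVP in the gas phase. The remaining level differs from the level of the geometry in both functional and basis set. What does it give? The answer is a 12.4 kcal/mol barrier above the separated molecules, in electronic energy at ωB97M-V/def2-TZVP//B3LYP-D3(BJ)/def2-SVP in the gas phase.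

A sceptic also asks about the far end of the path, taken in the same order. The calculation opens with a reaction energy that comes to -41.8 kcal/mol between the separate, relaxed molecules of the two sides, in electronic energy at B3LYP-D3(BJ)/def2-SVP in the gas phase. Next comes a reaction energy that comes to -36.1 kcal/mol between the separate, relaxed molecules of the two sides, in electronic energy at B3LYP-D3(BJ)/def2-TZVP//B3LYP-D3(BJ)/def2-SVP in the gas phase. Then there is a reaction energy that comes to -51.0 kcal/mol between the separate, relaxed molecules of the two sides, in electronic energy at PBE0-D3(BJ)/def2-SVP//B3LYP-D3(BJ)/def2-SVP in the gas phase. The series closes with a reaction energy that comes to -43.8 kcal/mol between the separate, relaxed molecules of the two sides, in electronic energy at ωB97M-V/def2-TZVP//B3LYP-D3(BJ)/def2-SVP in the gas phase.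

That leaves the second question, the distance of each barrier from the figure that the geometry's own level gives. What separates the two basis sets of one functional?

With B3LYP-D3(BJ)/def2-SVP as the reference, B3LYP-D3(BJ)/def2-TZVP//B3LYP-D3(BJ)/def2-SVP gives a barrier, counted from the separated molecules, that is 3.7 kcal/mol higher, in electronic energy in the gas phase.

And what separates the level of the geometry from the remaining single point?

With B3LYP-D3(BJ)/def2-SVP as the reference, ωB97M-V/def2-TZVP//B3LYP-D3(BJ)/def2-SVP gives a barrier, counted from the separated molecules, that is 7.0 kcal/mol higher, in electronic energy in the gas phase.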